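What happens when `COCc1cccc[n:2]1` meets `C=C[CH2:3][Cl:6]`, and how high is the climb?

Start with what sits around the reacting atoms. N2 is the ring nitrogen, and the ring carbon next to it carries a methoxymethyl group. C3 is the methylene carbon of the other partner: it bears Cl6 and a vinyl group. Written out with labels, the step is `COCc1cccc[n:2]1.C=C[CH2:3][Cl:6]>>C=C[CH2:3][n+:2]1ccccc1COC.[Cl-:6]`. The new bond is N2-C3, and C3-Cl6 breaks. N2 ends with a formal positive charge, and Cl6 ends as chloride.

The step drawn here, read from left to right, is a Menshutkin-type alkylation of an azine at nitrogen by an alkyl halide.

Before any number, here is what a forecaster expected from these structures. The forecaster reasoned that the ether oxygen would slightly reduce the basicity of N2. It thought that the group beside N2 would also push the barrier up a little. The vinyl group next to C3 should help the substitution by conjugation. Chloride should be a reasonable leaving group. The forecaster concluded that the reaction would go on warming. It argued that two neutral partners would have C3-Cl6 considerably stretched while N2-C3 was only partly made. It concluded that C3-Cl6 would change before N2-C3. A late transition state would be the result, and the whole change should run in one stage.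

What does the calculation say? What follows is electronic energy at B3LYP-D3(BJ)/ma-def2-SVP (with p functions on hydrogen) in a conductor-like polarizable continuum model of acetonitrile wherever nothing else is named, with each barrier counted from the complex of the two partners; the geometries were optimised in that medium too. The bond orders are of Wiberg's kind, in the IAO basis.

Look now at the two bonds at C3, N2-C3 and C3-Cl6. 25% into the stretch of the path in which the bonds change, the electronic energy at B3LYP-D3(BJ)/ma-def2-SVP (with p functions on hydrogen) in a conductor-like polarizable continuum model of acetonitrile stands at 12.0 kcal/mol above the complex of the two partners; N2-C3 is 2.47 Å long (bond order 0.12), C3-Cl6 is 2.21 Å long (0.61).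

Where does the transition state lie? The transition state comes at 41% of the stretch of the path in which the bonds change. At the transition state, C3-Cl6 is further along than N2-C3. The blind forecast that the transition state would be late does not hold: judged by how far the bond changes have come, the transition state is central. On the sequence of the two bonds, the forecast that C3-Cl6 would change before N2-C3 along the path has the numbers leaning in its favour: they put C3-Cl6 ahead, though not by enough on every measure for a firm call.

The climb comes out as a 13.7 kcal/mol barrier in electronic energy above the complex of the two partners at B3LYP-D3(BJ)/ma-def2-SVP (with p functions on hydrogen) in a conductor-like polarizable continuum model of acetonitrile. Beside it stands a 22.2 kcal/mol barrier in electronic energy above the complex of the two partners at ωB97M-V/def2-TZVP//B3LYP-D3(BJ)/ma-def2-SVP (with p functions on hydrogen) in a conductor-like polarizable continuum model of acetonitrile. The blind forecast of 20.0 kcal/mol for the barrier in electronic energy above the complex of the two partners at B3LYP-D3(BJ)/ma-def2-SVP (with p functions on hydrogen) in a conductor-like polarizable continuum model of acetonitrile came out 6.3 kcal/mol too high.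

Further along, the atoms to watch are again N2, C3 and Cl6. 95% into the stretch of the path in which the bonds change, the electronic energy at B3LYP-D3(BJ)/ma-def2-SVP (with p functions on hydrogen) in a conductor-like polarizable continuum model of acetonitrile stands at 5.9 kcal/mol below the complex of the two partners; N2-C3 is 1.67 Å long (bond order 0.81), C3-Cl6 is 2.99 Å long (0.03).

At 95% of that stretch the path is not yet at its end: the energy there lies 12.5 kcal/mol above the minimum at the product end of the path. The calculation gives a -18.4 kcal/mol reaction energy in electronic energy between the minima at the two ends of the path at B3LYP-D3(BJ)/ma-def2-SVP (with p functions on hydrogen) in a conductor-like polarizable continuum model of acetonitrile.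

And how many stages does the path run in? The blind forecast that the path would run in one stage holds: the path has a single stage. B3LYP-D3(BJ)/ma-def2-SVP puts this step's reaction energy too low: on the same geometries ωB97M-V/def2-TZVP gives -11.3 kcal/mol.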